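Let us start with what is drawn in `C[C@H:6]([C:9](=O)O)/[C:7](N)=[N:5]/N`. C6 carries a methyl group, a hydrogen, the carboxylic acid carbon C9 and the amidine-type carbon C7. C7 holds an amino group and is doubly bonded to N5, and N5 in turn bears an amino group of its own. In the product `C/[CH:6]=[C:7](/N)[N:5](N)[C:9](=O)O` the carboxyl group sits on N5, and C6 is now an alkene carbon.

We read the changes off the two drawings. C9-N5 forms. C6-C9 breaks. C6-C7 rises to a double bond, and C7-N5 drops to a single bond. The carboxyl carbon therefore moves across three atoms, from one end of the C6, C7, N5 chain to the other, and the double bond moves the opposite way. At the saddle point the reacting atoms C6, C7, N5 and C9 form a ring of four atoms.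

The saddle point and the minima on both sides of it were optimised at B3LYP-D3(BJ)/def2-SVP, and the other levels are single points on those geometries. We write our questions on the board. How high is the barrier of such a carboxyl shift? What does the number do when we change the level? What does the step cost between its two ends?

A word on conventions before any energy: unless something else is named, an energy here is an electronic energy at B3LYP-D3(BJ)/def2-SVP in the gas phase, and a barrier is counted from the minimum at the reactant end of the path.

We take the shifts before the barriers. Set against B3LYP-D3(BJ)/def2-SVP, M06-2X/def2-TZVP//B3LYP-D3(BJ)/def2-SVP moves the barrier, counted from the minimum at the reactant end of the path, by 0.6 kcal/mol, which counts as about the same, both in electronic energy in the gas phase. Then comes the third level: set against B3LYP-D3(BJ)/def2-SVP, ωB97M-V/def2-TZVP//B3LYP-D3(BJ)/def2-SVP moves the barrier, counted from the minimum at the reactant end of the path, by 0.6 kcal/mol, which counts as about the same, both in electronic energy in the gas phase.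

Now the barriers themselves, in the same order of levels: with the saddle point and the minima on both sides kept as optimised at B3LYP-D3(BJ)/def2-SVP, the barrier in electronic energy above the minimum at the reactant end of the path in the gas phase comes to 57.4 kcal/mol at B3LYP-D3(BJ)/def2-SVP, 57.9 kcal/mol at M06-2X/def2-TZVP and 58.0 kcal/mol at ωB97M-V/def2-TZVP.

The reaction energies get their own corner of the board. The geometry's own level yields a reaction energy of 9.8 kcal/mol in electronic energy between the minima at the two ends of the path at B3LYP-D3(BJ)/def2-SVP in the gas phase. Next we write down a reaction energy of 9.6 kcal/mol in electronic energy between the minima at the two ends of the path at M06-2X/def2-TZVP//B3LYP-D3(BJ)/def2-SVP in the gas phase. Beside it stands a reaction energy of 11.2 kcal/mol in electronic energy between the minima at the two ends of the path at ωB97M-V/def2-TZVP//B3LYP-D3(BJ)/def2-SVP in the gas phase.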